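All the forecaster had to work from was the drawing of the reaction and the list of bonds that change, with no number of the calculation in view. The reaction as drawn is `C(F)([C@@](C(=O)N[c:1]1ccc(S(=O)(c2ccncc2)=O)[c:5]([cH:2]1)[O:4][C:7](C)([CH:9]=[CH2:8])C)(C)O)(F)F>>C[C:7](C)=[CH:9][CH2:8][C@@H:2]1[C:1](NC([C@](C)(O)C(F)(F)F)=O)=CC=C(S(=O)(c2ccncc2)=O)[C:5]1=[O:4]`. As drawn, the step is the Claisen rearrangement of an allyl aryl ether. In the reactant O4 bridges the ring carbon C5 and C7, which carries two methyl groups and a vinyl group made up of C9 and C8. C2 is the ring carbon between C5 and C1, and C1 carries the amide nitrogen. The sulfonyl group stands on the ring carbon on the other side of C5. In the product C8-C2 forms and C7-O4 breaks. O4-C5 and C9-C7 each rise to a double bond, while C8-C9 becomes single.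

The forecaster reasoned that the tertiary centre at C7 would make C7-O4 a weak bond. It reasoned that the departing allyl fragment would carry positive charge well. The forecaster argued that the sulfonyl group would stabilise developing phenoxide character. It thought that the amide nitrogen on C1 would push electron density into C2 and make that carbon a better nucleophile toward C8. The forecaster judged that the new bond would go to an unhindered methylene, which should help. It concluded that these features would lower the barrier. It assumed that the polar transition state would get no help in the gas phase, which should keep the barrier from falling further. The forecaster pictured a dissociative transition state with bond breaking ahead of bond making. It expected the tertiary centre and the aryloxy group to stretch C7-O4 strongly. It expected the forming C8-C2 bond to be the less developed of the two.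

Now the calculation. The zero is the path's first minimum, in gas-phase electronic energy. A neural network potential named OrbMol v2 supplied both energies and geometries. For the step as a whole the computation shows a 6.8 kcal/mol reaction energy, between the path's two minima. The reactant faces a 32.9 kcal/mol barrier. The blind guess of 28.0 kcal/mol for the barrier was 4.9 kcal/mol too low. The barrier is that of one starting conformer.

Next comes the shape of the molecule at the top of that climb, and bond orders are of Wiberg's kind, taken from GFN2-xTB. The ring bonds at C2 stand at a C5-C2 bond order of 1.19 at the saddle point and a C2-C1 bond order of 1.26. The link from the ring to oxygen has an O4-C5 bond order of 1.47. The allyl unit carries a C9-C7 bond order of 1.38 and a C8-C9 bond order of 1.52. The two bonds that form and break show a C8-C2 bond order of 0.29 and a C7-O4 bond order of 0.22.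

The ether link appears as C7-O4 at 1.47 Å in the path's first minimum and as C7-O4 at 2.21 Å in the transition structure. The forecast of 2.30 Å for C7-O4 came out 0.09 Å too long. The new carbon-carbon link appears as C8-C2 at 1.57 Å at the product end of the path and as C8-C2 at 2.24 Å in the transition structure. The guess of 2.50 Å for C8-C2 turned out 0.26 Å too long. The potential mimics ωB97M-V in def2-TZVPD. To match DFT on like steps, the energy of the saddle point was lowered by three tenths of a kcal/mol.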